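The propyl member is drawn as `O=[C:3]=[CH:4]Cl.CCC[CH:9]=[O:1]>>CCC[C@@H:9]1[C@@H:4](Cl)[C:3](=O)[O:1]1`, and the 3-(trifluoromethyl)phenyl member as `O=[C:3]=[CH:4]Cl.FC(F)(F)c1cccc([CH:9]=[O:1])c1>>O=[C:3]1[C@H:4](Cl)[C@@H:9](c2cccc(C(F)(F)F)c2)[O:1]1`. The pair shown is made of two reactions of a single class: from left to right as drawn, a [2+2] cycloaddition of a ketene with a carbonyl compound to a beta-lactone each time.

Both left-hand sides hold the same ketene, in which C3 is the carbonyl carbon, double-bonded to C4, and C4 carries the chlorine. Beside it stands an aldehyde whose carbonyl carbon is C9 and whose carbonyl oxygen is O1. Each right-hand side is one molecule, a beta-lactone, and its ring has four atoms. The atoms of that ring are C3, C4, C9 and O1. Two bonds form, the same in both reactions: C4-C9 joins the chlorine-bearing carbon of the ketene to the aldehyde carbon, and C3-O1 joins the carbonyl carbon of the ketene to the aldehyde oxygen. C4-C3 drops to a single bond, and C9-O1 drops to a single bond. On the right-hand side, C4 and C9 are stereocentres, each drawn with a defined configuration.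

The one group that is changed stands on C9 on both sides, directly on an atom whose bonds change. On the right-hand side, that atom is the ring carbon bonded to O1 and C4. In the propyl member the group is an unbranched chain of three carbons, attached through its end carbon. In the 3-(trifluoromethyl)phenyl member it is a benzene ring attached through one ring carbon, and the trifluoromethyl group stands at the meta position of that ring, off the atoms whose bonds change.

Only the level changes; the reaction energies stay electronic and in the gas phase; at neither level is a structure relaxed again: reactants and products stand as optimised at B3LYP-D3(BJ)/def2-SVP; which member has the lower, that is the more negative, reaction energy is said only for differences above 1.0 kcal/mol; a reaction energy is, for both members, the difference between the separate, relaxed molecules of the two sides, left-hand side subtracted from right-hand side. At B3LYP-D3(BJ)/def2-SVP, -37.1 kcal/mol is computed as the reaction energy of the propyl member, -33.1 kcal/mol as that of the 3-(trifluoromethyl)phenyl member; the propyl member's reaction energy is the lower of the two, by 4.0 kcal/mol. At B3LYP-D3(BJ)/def2-TZVP the reaction energy of the propyl member is -32.0 kcal/mol and that of the 3-(trifluoromethyl)phenyl member -27.8 kcal/mol: a difference of 4.2 kcal/mol, and the propyl member lies lower. Subtracting the propyl member's reaction energy from the 3-(trifluoromethyl)phenyl member's gives the energy of a formal exchange: the 3-(trifluoromethyl)phenyl member's reaction forwards, the propyl member's backwards. As the level changes, the propyl member's reaction energy shifts by +5.1 kcal/mol, the 3-(trifluoromethyl)phenyl member's by +5.3 kcal/mol; the difference between the two changes by 0.2 kcal/mol, from +4.0 kcal/mol to +4.2 kcal/mol. The count for this class covers 461 pairs built from 357 reactions: signs aside, the median is 6.2 kcal/mol for a reaction energy's shift and 0.4 kcal/mol for a difference's change, and 1.1 kcal/mol bounds the change in eight pairs out of ten; of 393 pairs with a lower member at B3LYP-D3(BJ)/def2-SVP, that member is still the lower at B3LYP-D3(BJ)/def2-TZVP in 382, the other one in none, and the call is too close in 11; this pair is part of that count. On a further pair from this class, the difference at B3LYP-D3(BJ)/def2-TZVP can be put equal to the one at B3LYP-D3(BJ)/def2-SVP, a rule that is off by 1.1 kcal/mol or less eight times out of ten; of the 393 ranked pairs the ranking survives in 382; for a single reaction energy the median shift is 6.2 kcal/mol, two times the difference's 0.4 kcal/mol or more; what is measured is the change of level, not the error of either level. For this pair the rule is off by 0.2 kcal/mol, a miss within the 1.1 kcal/mol that covers eight pairs in ten; the ranking is the same both times: the propyl member lies lower at B3LYP-D3(BJ)/def2-SVP and at B3LYP-D3(BJ)/def2-TZVP.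

How often such an estimate holds was counted on some computed cases of the class; for further cases it may hold less often.

With the geometries unchanged, a better level, ωB97M-V/def2-TZVP, gives reaction energies of -38.2 kcal/mol for the propyl member and -34.8 kcal/mol for the 3-(trifluoromethyl)phenyl member.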